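`CC(C)/[CH:2]=[S+:8]/[O-:1].FC(F)[C:4]#[CH:9]`

An isopropyl group sits on C2 and a difluoromethyl group on C4, the two carbons that become bonded in `CC(C)/[CH:2]=[S+:8]/[O-:1].FC(F)[C:4]#[CH:9]>>CC(C)[C@H:2]1[S:8][O:1][CH:9]=[C:4]1C(F)F`. The step drawn here, read from left to right, is a 1,3-dipolar cycloaddition of a sulfine (a thiocarbonyl oxide) to an alkyne. In the sulfine `CC(C)/[CH:2]=[S+:8]/[O-:1]`, C2 carries one hydrogen and the isopropyl group and is drawn doubly bonded to S8. S8 bears a formal positive charge and is singly bonded to O1, which bears a formal negative charge. The atoms C2, S8 and O1 form the reacting chain of this molecule, with carbon at one end and oxygen at the other. The alkyne `[CH:9]#[C:4]C(F)F` is terminal: C9 carries one hydrogen, and C4, the inner carbon of the triple bond, carries the difluoromethyl group, whose carbon holds two fluorines and one hydrogen. Two bonds form, each joining an end of the sulfine chain to a carbon of the alkyne: C2-C4 joins carbon to carbon, and O1-C9 joins oxygen to carbon. The substituted alkyne carbon pairs with the sulfine carbon, and the terminal alkyne carbon pairs with the oxygen. In the same step C2-S8 drops to a single bond and C4-C9 drops to a double bond, while S8-O1 is drawn as a single bond on both sides of the arrow. At the saddle point the reacting atoms form a ring of five atoms. The neutral product contains a new five-membered ring in which C2 is a stereocentre bearing hydrogen and the isopropyl group, C4 bears the difluoromethyl group, and C9 bears hydrogen and O1. Barriers from the separated molecules, in electronic energy, in the gas phase, on geometries optimised at B3LYP-D3(BJ)/def2-SVP. -7.9 kcal/mol: by so much this step's barrier moves from B3LYP/def2-SVP, 15.3 kcal/mol, to B3LYP-D3(BJ)/def2-SVP, 7.4 kcal/mol. In its class, 511 steps computed alike, the same change comes to -8.9 kcal/mol in the median and to between -10.6 kcal/mol and -6.8 kcal/mol in eight of ten: this step lies inside that span. In eight of ten or more of these steps the class's median, added to the barrier at B3LYP/def2-SVP, gave the barrier at B3LYP-D3(BJ)/def2-SVP to within 2.1 kcal/mol: on a next step of the class computed alike allow for that much. For this step too the sum came within the allowance: 6.4 kcal/mol, 1.0 kcal/mol from its barrier at B3LYP-D3(BJ)/def2-SVP. The def2-SVP basis is too small for the bonds of oxidised sulfur. With the geometries unchanged, a better level, ωB97M-V/def2-TZVP, gives this step a barrier of 18.6 kcal/mol.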